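`C1CC([C:9]#[N+:7][S-:8])C1.CS[CH:6]=[CH2:1]`

You have to make C9-C1 and S8-C6 in `C1CC([C:9]#[N+:7][S-:8])C1.CS[CH:6]=[CH2:1]>>CS[C@@H:6]1[S:8][N:7]=[C:9](C2CCC2)[CH2:1]1`.

The step drawn here, read from left to right, is a 1,3-dipolar cycloaddition of a nitrile sulfide to an alkene.

What are the two partners? The first is `[S-:8][N+:7]#[C:9]C1CCC1`, a chain of three atoms: C9 is joined to N7 by a triple bond, N7 carries the formal plus charge and S8 the formal minus charge. A cyclobutyl group sits on C9. The second is `[CH2:1]=[CH:6]SC`, an alkene whose two carbons are C6 and C1. C6 carries a methylthio group and one hydrogen, and C1 is a methylene end.

Which end meets which? The methylene end C1 takes the carbon end of the chain, and C6, with its methylthio group, takes the sulfur end.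

And what is lost? As drawn, no bond is cut outright. C1-C6 drops to a single bond, and C9-N7, triple on the reactant side, is a double bond on the product side. Both formal charges are gone.

What do you have at the end? The product is `CS[C@H:6]1[CH2:1][C:9](C2CCC2)=[N:7][S:8]1`, a five-membered ring of one sulfur, one nitrogen and three carbons. In it C6 is a stereocentre, and the drawing shows one of its two mirror forms.

Energies, geometries and harmonic frequencies alike come from B3LYP-D3(BJ)/def2-SVP, gas phase; throughout this class two molecules become one; for both reaction energies the reactant side's energy is taken off the product side's: a difference between the separate, relaxed molecules of the two sides; free energies are for ideal gases at 298.15 K, each species at 1 atm. This step's reaction energy is -45.9 kcal/mol in electronic energy and -28.1 kcal/mol in free energy: a correction of +17.8 kcal/mol. By itself the entropy term is +15.3 kcal/mol: of two molecules' translation and rotation only one molecule's is left in the product; beside the entropy term stands +2.5 kcal/mol of zero-point energy and thermal enthalpy. Over all 22,021 computed steps in which two molecules become one, whatever their class, none larger than 28 non-hydrogen atoms, +18.1 kcal/mol is the median correction, and from +16.1 kcal/mol to +19.7 kcal/mol lie four in five; so a step of no known class is estimated by its electronic reaction energy plus 18.1 kcal/mol, with 2.0 kcal/mol as the margin. That count is mostly of cycloadditions, though, and a whole class of any kind can lie outside its margin, often at about 15 kcal/mol. For the 792 steps counted in this class alone the correction has a median of +17.5 kcal/mol and spans +16.2 kcal/mol to +18.8 kcal/mol in four cases of five; the step told here stands inside that range. The reaction energy in free energy of a further step of this class is estimated by its electronic reaction energy plus 17.5 kcal/mol, the margin being 1.3 kcal/mol (how far that range reaches from its median); what the margin covers is the correction's spread, not the error of a reaction energy. The coarser rule, worked on this step, gives -27.8 kcal/mol where the calculation has -28.1 kcal/mol: 0.3 kcal/mol apart, inside the coarser rule's margin of 2.0 kcal/mol. The class's rule, worked likewise: -45.9 kcal/mol plus 17.5 kcal/mol gives -28.4 kcal/mol, 0.3 kcal/mol from the computed -28.1 kcal/mol, inside the class's margin of 1.3 kcal/mol; here the two rules come equally near.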